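How high is the barrier that this morpholine ring must cross to reach its first new shape? The molecule is `O=C1/C(=N\NC(N(CC)CC)=S)c2c(N1[CH2:5][N:6]1[CH2:1][C@@H:3]([O:2][C@H:4]([CH3:9])[CH2:8]1)[CH3:7])cccc2`. Coordinates and energies rest on OrbMol v2, a neural network potential. Its core is an oxindole, a benzene ring fused to a lactam. The ring carbon beside the lactam carbonyl carries a thiosemicarbazone arm that ends in a diethylamino group. The lactam nitrogen bears the methylene C5, and C5 is bonded to N6 of the morpholine. What happens here is a morpholine ring moving out of its chair. The moving ring runs N6-C1-C3-O2-C4-C8 and closes back on N6. Methyl C7 sits on C3 and methyl C9 on C4, the two carbons that flank O2, while C1 and C8 are the methylene carbons beside N6. The drawing leaves several matters open. Which chair is this, and where do the methyl groups and C5 stand? Is it the lower chair? What shape does the ring reach, how deep is its pucker along the way, and what happens at N6? The chair is the one in which C9 on C4 is axial, C7 on C3 is axial and C5 on N6 is equatorial. Whether this chair is the lower of the two was not computed. The ring begins as a chair and ends as a twist-boat. In the chair the ring's puckering amplitude is 0.56 Å, at the saddle point 0.59 Å, in the twist-boat 0.77 Å. At the saddle point the total of the bond angles around N6 comes to 332°; it is about 335° in the chair and about 335° in the twist-boat. The potential was trained to match ωB97M-V with def2-TZVPD. The energies belong to these same points. Barriers start from the starting form, as gas-phase electronic energy. The chair passes to the twist-boat over a barrier of 5.7 kcal/mol. The barrier belongs to a single initial conformer. The end lies 1.0 kcal/mol above the start, leaving a barrier of 4.7 kcal/mol for the way back. Other ways out of this chair, and the other chair, were not computed.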